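Question: how does the step `CN(C)C(=O)C1=[CH:2][C@@H:4]2[N:9]=[N:10][C@@:7]1(C)[N:3]=[N:6]2>>CN(C)C(=O)c1[c:7](C)[n:10][n:9][cH:4][cH:2]1.[N:6]#[N:3]` run along its path, and what becomes of the bonds at its two bridgeheads?

As drawn, from left to right, this step is a retro-Diels-Alder loss of dinitrogen from the bicyclic adduct of an azine and an alkyne.

The bridgehead C7 carries a methyl group and stands next to the ring carbon that holds the dimethylamide group. The other bridgehead, C4, carries a hydrogen and stands next to C2, which carries a hydrogen as well. The unit N9-N10 links the bridgeheads on one side, with C7 bonded to N10 and C4 bonded to N9. The unit N3-N6 links them on the other side, with C7 bonded to N3 and C4 bonded to N6. Between C2 and the amide-bearing carbon the drawing shows a double bond. Two bonds break, C7-N3 and N6-C4, and the atoms N3 and N6 leave as dinitrogen.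

The forecaster reasoned that the new triple bond and the new aromatic ring would drive the step strongly downhill. The forecaster argued that the barrier should be low, since the departing molecule would be so stable. With so strong a drive the transition state should come early. The forecaster judged that C7-N3 would be the weaker of the two bonds, since the methyl-bearing C7 should carry partial positive or radical character better than C4. C7-N3 should therefore lengthen first, with N6-C4 following in the same continuous motion. The path should have a single transition state and run in one stage.

Two conventions come next. Energies are given in electronic energy at B3LYP-D3(BJ)/def2-SVP in the gas phase, unless something else is named, and a barrier is counted from the minimum at the reactant end of the path. The bond orders are of Wiberg's kind, in the IAO basis and the charges are IAO charges.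

Take the bridgehead bonds C7-N3 and N6-C4: 1% into the stretch of the path in which the bonds change, the electronic energy at B3LYP-D3(BJ)/def2-SVP in the gas phase stands at 0.3 kcal/mol above the minimum at the reactant end of the path; C7-N3 is 1.57 Å long (bond order 0.85), N6-C4 is 1.56 Å long (0.87).

Where on this stretch does the transition state lie? The transition state comes at 15% of the stretch of the path in which the bonds change.

How high does the climb go? The calculation gives a barrier in electronic energy above the minimum at the reactant end of the path at ωB97M-V/def2-TZVP//B3LYP-D3(BJ)/def2-SVP in the gas phase that comes to 2.2 kcal/mol. Beside it stands a barrier in electronic energy above the minimum at the reactant end of the path at B3LYP-D3(BJ)/def2-SVP in the gas phase that comes to 1.3 kcal/mol. The blind forecast of 13.0 kcal/mol for the barrier in electronic energy above the minimum at the reactant end of the path at B3LYP-D3(BJ)/def2-SVP in the gas phase came out 11.7 kcal/mol too high.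

On the position of the transition state, the blind forecast that the transition state would be early holds: the two breaking bonds have made 23% of their change in bond order at the transition state, on average: by that measure (under 40% early, over 60% late) it is early; where it lies on the way, in per cent of the stretch, is another measure.

Do C7-N3 and N6-C4 change together or one after the other? The blind forecast that C7-N3 would change before N6-C4 along the path does not hold: along the path N6-C4 and C7-N3 change together. C7-N3 and N6-C4 are about equally far along at the transition state. C7-N3 reaches half of its change at 33% of the stretch of the path in which the bonds change, and N6-C4 reaches half of its change at 33% of that stretch.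

The shape of the path: the blind forecast that the path would run in one stage holds: the path runs in one stage.

Return to C7-N3 and N6-C4: 95% into the stretch of the path in which the bonds change, the electronic energy at B3LYP-D3(BJ)/def2-SVP in the gas phase stands at 41.5 kcal/mol below the minimum at the reactant end of the path; C7-N3 is 2.39 Å long (bond order 0.06), N6-C4 is 2.44 Å long (0.06). At 95% of that stretch the path is not yet at its end: the energy there lies 20.0 kcal/mol above the minimum at the product end of the path. The step has a reaction energy of -61.5 kcal/mol in electronic energy between the minima at the two ends of the path at B3LYP-D3(BJ)/def2-SVP in the gas phase.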